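`C[C:9](=[O:3])[C:4](C1CCC1)=[C:10]=[O:6].C[C:2]#[C:7]C`

Start with the partners as drawn. Each acylketene has an acetyl group and a ketene unit joined through C4: `C[C:9](=[O:3])[C:4](=[C:10]=[O:6])C1CCC1` has a cyclobutyl group on C4, and `C[C:9](=[O:3])[C:4](=[C:10]=[O:6])C1OCCO1` has a 1,3-dioxolan-2-yl group there. The other partner in both reactions is the butyne `C[C:2]#[C:7]C`. Two bonds form, O3-C2 and C10-C7. The varied group sits on C4, which gains no new bond, and C4 is joined to C10, which does.

The forecaster reasoned that whatever made the termini of the acylketene more electrophilic would ease the step. It reasoned that the cyclobutyl group would push a little electron density in and work against that. It reasoned that the two oxygens of the 1,3-dioxolan-2-yl group would pull density out and lower the acceptor orbital. The forecaster expected that member to have the lower barrier, by a gap that induction alone would set.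

Barriers are counted from the complex of the two partners; unless something else is named they are given in electronic energy, in the gas phase, at ωB97M-V/def2-TZVP//B3LYP-D3(BJ)/def2-SVP. The blind forecast that the 1,3-dioxolan-2-yl member would have the lower barrier does not hold: the barrier in electronic energy above the complex of the two partners at ωB97M-V/def2-TZVP//B3LYP-D3(BJ)/def2-SVP in the gas phase for the cyclobutyl member, 27.5 kcal/mol, is lower than that for the 1,3-dioxolan-2-yl member, 28.8 kcal/mol. On the size of the gap, the blind forecast of 1.5 kcal/mol for the gap by which the 1,3-dioxolan-2-yl member would lie below the other, both barriers taken in electronic energy above the complex of the two partners at ωB97M-V/def2-TZVP//B3LYP-D3(BJ)/def2-SVP in the gas phase, came out 2.8 kcal/mol too large. Put as one difference between the two members, the barrier in electronic energy above the complex of the two partners at ωB97M-V/def2-TZVP//B3LYP-D3(BJ)/def2-SVP in the gas phase of the cyclobutyl member lies 1.3 kcal/mol below that of the 1,3-dioxolan-2-yl member.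

Now the transition state of each member. By bond order is meant the Wiberg bond order in the IAO basis, at B3LYP-D3(BJ)/def2-SVP. The varied group stands one atom from C10, and the bond to ask about there is C10-C7; its partner is O3-C2. C10-C7 is further along than O3-C2 at the transition state of the cyclobutyl member, and at the transition state of the 1,3-dioxolan-2-yl member, O3-C2 is less advanced than C10-C7. On how far these bonds have come in the two members, the two members are about the same in the mean share of their change in bond order that the two forming bonds have made, the share of its change in bond order that O3-C2 has made and the share of its change in bond order that C10-C7 has made, all at the transition state. For how evenly the two new bonds change, the synchronicity at the transition state of the cyclobutyl member, 0.37, is smaller than that at the transition state of the 1,3-dioxolan-2-yl member, 0.47. As to the position along the path, the transition state is early in both members.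

Each path ends at a product with a six-membered ring holding one oxygen: `Cc1oc(C)c(C2CCC2)c(=O)c1C` for the cyclobutyl member and `Cc1oc(C)c(C2OCCO2)c(=O)c1C` for the 1,3-dioxolan-2-yl member. Between the two ends of the path, the reaction energy in electronic energy between the minima at the two ends of the path at ωB97M-V/def2-TZVP//B3LYP-D3(BJ)/def2-SVP in the gas phase for the 1,3-dioxolan-2-yl member, -49.5 kcal/mol, is higher than that for the cyclobutyl member, -51.7 kcal/mol.

One more pair of barriers comes from the method behind the geometries. There the cyclobutyl member has a barrier for the cyclobutyl member of 21.7 kcal/mol in electronic energy above the complex of the two partners at B3LYP-D3(BJ)/def2-SVP in the gas phase. The 1,3-dioxolan-2-yl member has a barrier for the 1,3-dioxolan-2-yl member of 23.3 kcal/mol in electronic energy above the complex of the two partners at B3LYP-D3(BJ)/def2-SVP in the gas phase.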